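`C[C:7](C)=[O+:1][O-:6].Fc1cccc(C[OH:9])c1`

Reading the left side: C7 carries two methyl groups and a double bond to O1, O1 bears the formal positive charge, and its neighbour O6 bears the formal negative charge, as in `C[C:7](C)=[O+:1][O-:6]`. Its partner is the alcohol `Fc1cccc(C[OH:9])c1`: O9 holds H9 and a methylene group, and that methylene group stands on a benzene ring with a fluorine meta to it. On the right there is one molecule, `C[C:7](C)([O:1][OH:6])[O:9]Cc1cccc(F)c1`. As drawn, from left to right, this step is an addition of the O-H bond of a single water or alcohol molecule across a carbonyl oxide, computed in the gas phase.

Now the bond changes, atom by atom. C7-O9 forms, and this new bond joins the two reactants into one molecule. O9-H9 breaks, and H9 passes from O9 to O6, where O6-H9 forms. C7-O1 drops to a single bond. The formal charges on O1 and O6 are gone on the product side, and the product is drawn with no formal charge on any atom. C7 now has four single bonds: two to its methyl groups, one to O1 and one to O9. O6 is the end of a hydroperoxide group, and O9 is now an ether oxygen between C7 and the methylene group.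

A reaction energy is the difference between the separate, relaxed molecules of the two sides; the geometries come from B3LYP-D3(BJ)/def2-SVP and stay the same at both levels; the comparison is of electronic energies in the gas phase. This step's reaction energy is -44.8 kcal/mol at M06-2X/def2-TZVP and -43.9 kcal/mol at ωB97M-V/def2-TZVP, a shift of +0.9 kcal/mol. Among the 95 steps counted for this class, the median shift is +1.6 kcal/mol, with eight of ten between +0.5 kcal/mol and +2.2 kcal/mol; among those counted, this step lies inside that span. On a further step of the class, add 1.6 kcal/mol to the value at M06-2X/def2-TZVP, and the result estimates that step's reaction energy at ωB97M-V/def2-TZVP; 1.1 kcal/mol is the margin, as far as that span reaches from the median; it is the shift's spread that the margin measures: how near either level comes to the true value is another matter. Worked on this step, -44.8 kcal/mol plus 1.6 kcal/mol makes -43.2 kcal/mol; at ωB97M-V/def2-TZVP the calculation gives -43.9 kcal/mol; the difference, 0.7 kcal/mol, is inside the margin.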